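Start with the drawing: `CC(=O)[N-:4]/[N+:9](C)=[N:2]/C(F)F.FC(F)[C:8]#[CH:1]>>CC(=O)[N:4]1[N:9](C)[N:2](C(F)F)[C:8](C(F)F)=[CH:1]1`. In the three-nitrogen chain, an acetyl group sits on N4, which bears the formal negative charge. The middle nitrogen N9 bears a methyl group and the formal positive charge, and N2 at the other end bears a difluoromethyl group. The alkyne carries a second difluoromethyl group on C8, while C1 is the terminal carbon with its one hydrogen. Partner A is `CC(=O)[N-:4]/[N+:9](C)=[N:2]/C(F)F`, which bears N2, N4 and N9, and partner B is `[CH:1]#[C:8]C(F)F`, which bears C1 and C8. The step drawn here, read from left to right, is a 1,3-dipolar cycloaddition of an azimine to an alkyne.

Two new bonds have to form, N4-C1 and N2-C8. The product ring then holds five atoms: N4, N9, N2, C8 and C1. N2-N9 drops to a single bond and C8-C1 drops to a double bond.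

From the structures alone, the two ends of the chain would not be expected to behave alike. The forecaster reasoned that the acetyl group would spread out the charge on N4 and dull that nitrogen somewhat. It reasoned that the difluoromethyl group on N2 would make N2 the poorer donor of the two ends. On the alkyne, the terminal carbon C1 should be the more electrophilic site because of the group on C8. The forecaster concluded that N4 would reach for C1 first, and that N2-C8 would trail as the longer of the two bonds at the transition state. The forecaster thought the acetyl and difluoromethyl groups would temper the chain as a partner, and that the alkyne would suit the anionic end well. It argued that the climb from the complex of the two partners would carry an added cost in free energy.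

Now to the transition state. The optimised structure has lengths of 2.25 Å for N2-C8 and 2.09 Å for N4-C1 at the transition state. For the bond to the substituted carbon, the forecast of 2.38 Å for N2-C8 came out 0.13 Å too long, which counts as a hit. The forecast of 2.15 Å for N4-C1 came out 0.06 Å too long, which counts as a hit. For comparison, the finished ring has an N2-C8 distance of 1.44 Å at the product end of the path and an N4-C1 distance of 1.39 Å.

How far has each new bond come by this point? Charges are IAO charges and bond orders are Wiberg bond orders in the IAO basis, at B3LYP-D3(BJ)/def2-SVP. The two forming bonds stand at an N2-C8 bond order of 0.27 at the transition state and an N4-C1 bond order of 0.34. The two forming bonds have made 28% of their change in bond order on average. Which of the pair is further on? The blind forecast that N4-C1 would be further along than N2-C8 at the transition state does not hold: N4-C1 and N2-C8 are about equally far along at the transition state. Among the bonds already drawn, the alkyne part shows a C8-C1 bond order of 2.48 at the transition state, and the nitrogen chain shows an N2-N9 bond order of 1.36 and an N4-N9 bond order of 1.28. The saddle point is early, and along the path the bonds change in one stage.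

Which partner gives up electrons on the way there? Partner A has given up 0.04 e of charge at the transition state, and partner B has taken up 0.04 e of charge at the transition state.

Now for the energies: energies are given in free energy (low modes after Grimme, 1 M) at ωB97X-D/def2-TZVP//B3LYP-D3(BJ)/def2-SVP in the gas phase, unless something else is named, and a barrier is counted from the complex of the two partners. What does it cost to bend each partner into shape? The electronic distortion energy of partner B at B3LYP-D3(BJ)/def2-SVP in the gas phase, 10.4 kcal/mol, is larger than that of partner A, 6.0 kcal/mol. Between the two bent partners, the calculation finds an electronic interaction energy of -12.8 kcal/mol between the two distorted partners at the transition state at B3LYP-D3(BJ)/def2-SVP in the gas phase.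

So how high is the climb? The computed path has an 18.0 kcal/mol barrier in free energy (low modes after Grimme, 1 M) above the complex of the two partners at ωB97X-D/def2-TZVP//B3LYP-D3(BJ)/def2-SVP in the gas phase. The blind forecast of 19.0 kcal/mol for the barrier in free energy (low modes after Grimme, 1 M) above the complex of the two partners at ωB97X-D/def2-TZVP//B3LYP-D3(BJ)/def2-SVP in the gas phase came out 1.0 kcal/mol too high, which counts as a hit.

And where does the step end? The ring closes with a reaction energy in free energy (low modes after Grimme, 1 M) between the minima at the two ends of the path at ωB97X-D/def2-TZVP//B3LYP-D3(BJ)/def2-SVP in the gas phase that comes to -60.9 kcal/mol.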